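Which bonds form and break here? Look at the step: `[Ni:5]([Cl:1])([CH2:3][CH2:6]c1c(C)cc(c(C)c1)S(Nc1cccc2ncccc21)(=O)=O)<-[C:4]1N(C)C(=C(C)N1C)C>>[NiH:5]<-1(<-[C:4]2N(C)C(=C(C)N2C)C)(<-[CH2:3]=[CH:6]1c1cc(C)c(cc1C)S(Nc1cccc2ncccc12)(=O)=O)[Cl:1]`. As the drawing has it, Ni5-H6 forms, and C6-H6 breaks; C6 joins Ni5 as part of the bound alkene. The step is the loss of a beta hydrogen from a nickel alkyl to the metal. What sits on the metal? At the start Ni5 holds a tetramethyl imidazolylidene carbene and chloride. The alkyl on Ni5 carries at C6 an aryl ring with methyl groups and a sulfonyl group, whose nitrogen leads on to a quinoline. The energies and coordinates were obtained with the neural network potential OrbMol v2. At the start H6 and C6 are held by Ni5 in an agostic contact, which the drawing leaves out. At the start C3 stands across Ni5 from C4, at the end the former H6 from Cl1, and no rearranged form was examined.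

The forecaster saw the drawing, the kind of step, the method and a note on the starting form, and no number. The forecaster read the start as already primed: H6 touched the metal, no ligand had to leave and nothing had to rotate, so it looked for a small barrier, with the breaking of C6-H6 largely repaid by the strong metal-hydrogen bond forming at the same time. It judged that C3 and the carbene C4, strong donors set against each other across the metal, strained the alkyl, and that a weaker side-on alkene and a hydride set against chloride relieved this. C6 was benzylic, which it took to help the hydrogen leave, and the new alkene gained conjugation with the aryl ring, though only in part, as the ortho methyl group twisted that ring. The distant sulfonamide and quinoline it set aside as barely relevant. Against all this it weighed the bonds traded and the agostic stabilisation lost, and it settled on a slightly uphill step, with the end lying just below the saddle point. At that saddle point it pictured Ni5-H6 as nearly hydride-like, a little longer than in the end.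

What did the calculation find? C6-H6 is 1.23 Å at the outset, and Ni5-C6 is 2.10 Å at the outset. At the outset the angle C6-H6-Ni5 measures 95°. How does the hydrogen settle on the metal? At the outset Ni5-H6 is 1.60 Å, at the top 1.44 Å, at the finish 1.44 Å. How did the forecast fare on that contact? The forecast of 1.48 Å for Ni5-H6 at the transition state proved 0.04 Å too long. No length is given for C6-H6 in the transition state, where the method is less certain. What about the carbon frame? At the outset C3-C6 is 1.47 Å, at the top 1.40 Å, at the finish 1.36 Å, and Ni5-C3 passes from 1.89 Å at the outset to 2.00 Å at the top. And the other ligands? At the outset Ni5-Cl1 is 2.17 Å, at the top 2.22 Å, at the finish 2.27 Å, and Ni5-C4 moves from 1.95 Å at the outset to 1.90 Å at the top and to 1.88 Å at the finish.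

Now the energies. OrbMol v2 was fitted to ωB97M-V/def2-TZVPD; a small network trained at this level on similar steps corrected the electronic energies. All three points were computed with paired spins, as a singlet. The zero is the starting minimum, in gas-phase electronic energy, if nothing else is said. How much does the step cost? You find a climb of 3.2 kcal/mol in electronic energy to the saddle point. The barrier is that of one starting conformer. And the forecast? For the barrier in electronic energy the guess came to 5.5 kcal/mol, 2.3 kcal/mol too high. Where does the step end? The end lies 4.8 kcal/mol below the start in electronic energy. The forecast of 2.5 kcal/mol for the end minus the start in electronic energy ended up 7.3 kcal/mol too high. Electronic energies hold no zero-point energy, while a hydrogen moves in this step. The thermal terms were taken from the uncorrected potential. With those terms added, the step costs 2.8 kcal/mol as the free energy of activation at 298 K and one atmosphere (Grimme's treatment of low modes). In free energy at 298 K, the end minus the start is -4.0 kcal/mol.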